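Three bonds have to be made or broken in `C[C:3](=[CH2:7])[CH2:5][C:1](C)(C)[CH:9]=O>>C[C:3]([CH3:7])=[CH2:5].C[C:1](C)=[C:9]=O`: C7-H9 forms, while C9-H9 and C1-C5 break. Three other bonds change as drawn: C1-C9 rises to a double bond, C3-C5 rises to a double bond, and C3-C7 drops to a single bond.

The structures show what is involved. In `[CH2:7]=[C:3](C)[CH2:5][C:1](C)(C)[CH:9]=O`, C9 is the carbon of the aldehyde group and carries H9. C9 is bonded to C1, which carries two methyl groups and is joined through C5 to C3. C3 bears a methyl group and the double bond to the methylene end C7. At the transition state the reacting atoms form a ring of six atoms: C7, H9, C9, C1, C5 and C3. Cutting C1-C5 divides the carbon skeleton into two parts, so one molecule becomes two. C3, C5, C7 and H9 end up in `C=C(C)C`, and C1 and C9 end up in `C[C:1](C)=[C:9]=O`, where C9 keeps its oxygen.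

Three questions are open. Where on the path does the transition state lie? How high is the barrier? Do the bonds change together or one after the other?

Two conventions come in here. Barriers are counted from the minimum at the reactant end of the path; unless something else is named they are given in electronic energy, in the gas phase, at B3LYP-D3(BJ)/def2-SVP. Further, by bond order is meant the Wiberg bond order in the IAO basis, by charge the IAO charge.

What there is to look at along the path is the distance of H9 from C7 and from C9, and the distance from C1 to C5. 25% into the stretch of the path in which the bonds change, the electronic energy at B3LYP-D3(BJ)/def2-SVP in the gas phase stands at 43.6 kcal/mol above the minimum at the reactant end of the path; C7-H9 is 1.72 Å long (bond order 0.11), C9-H9 is 1.12 Å long (0.81), C1-C5 is 1.96 Å long (0.79).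

Where, then, does the transition state lie? The transition state comes at 52% of the stretch of the path in which the bonds change. The same three bonds can now be read at that place on the path. There, 52% into the stretch of the path in which the bonds change, the electronic energy at B3LYP-D3(BJ)/def2-SVP in the gas phase stands at 63.2 kcal/mol above the minimum at the reactant end of the path; C7-H9 is 1.27 Å long (bond order 0.60), C9-H9 is 1.55 Å long (0.32), C1-C5 is 2.09 Å long (0.48). The point at 52% of that stretch is not the path's end: its energy stands 47.7 kcal/mol above the minimum at the product end of the path. Over the whole path there is a reaction energy in electronic energy between the minima at the two ends of the path at B3LYP-D3(BJ)/def2-SVP in the gas phase that comes to 15.5 kcal/mol.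

How high does the transition state stand? The climb comes out as a 63.2 kcal/mol barrier in electronic energy above the minimum at the reactant end of the path at B3LYP-D3(BJ)/def2-SVP in the gas phase. Beside it stands a 73.1 kcal/mol barrier in electronic energy above the minimum at the reactant end of the path at ωB97M-V/def2-TZVP//B3LYP-D3(BJ)/def2-SVP in the gas phase.

What does the position of the transition state look like when the bonds themselves are the measure? Judged by how far the bond changes have come, the transition state is central.

Do the bonds change together or one after the other? Along the path the bonds change in one stage. Each of the three bonds named at the outset has its own mark on the path: C7-H9 reaches half of its change at 47% of the stretch of the path in which the bonds change; C9-H9 reaches half of its change at 46% of that stretch; C1-C5 reaches half of its change at 52% of that stretch.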